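`CO[C:9]1=[CH:7]C[CH:3]=[CH:2]1.N#C/[CH:8]=[CH:6]/C#N`

Two bonds have to be made, C7-C8 and C3-C6, and no bond breaks outright. C8-C6 drops to a single bond, C7-C9 and C2-C3 drop to single bonds, and C9-C2 rises to a double bond. One partner is the diene `CO[C:9]1=[CH:7]C[CH:3]=[CH:2]1`, a five-membered ring in which C7 and C3 are the two ends of the diene, linked through a methylene carbon. The methoxy group stands on C9, an inner carbon of the diene and a neighbour of C7. The other partner is the alkene `N#C/[CH:8]=[CH:6]/C#N`, with one cyano group on C8 and one on C6. The whole change on path 2 is written `CO[C:9]1=[CH:7]C[CH:3]=[CH:2]1.N#C/[CH:8]=[CH:6]/C#N>>CO[C:9]1=[CH:2][C@H:3]2C[C@@H:7]1[C@H:8](C#N)[C@H:6]2C#N`.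

In each product the methylene carbon stays as a one-atom bridge between C3 and C7, and a new six-membered ring runs through C3, C2, C9, C7, C8 and C6. Path 1 and path 2 make the same bonds, and on both the reacting atoms form a ring of six atoms at the transition state. The fork lies in the products, `CO[C:9]1=[CH:2][C@H:3]2C[C@@H:7]1[C@H:8](C#N)[C@H:6]2C#N` on path 2 and `CO[C:9]1=[CH:2][C@@H:3]2C[C@H:7]1[C@H:8](C#N)[C@H:6]2C#N` on path 1. Written side by side, these two carry opposite handedness at C3 and C7, with C8 and C6 written alike.

That leaves three questions. How long is each new bond at each transition state? How high is each barrier? Is there a gap between the two paths worth naming?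

Start with path 2. In its optimised structure, C3-C6 at the transition state of path 2, 2.37 Å, is longer than C7-C8, 2.11 Å. Path 1 brings the same four carbons together, and there C7-C8 at the transition state of path 1, 2.15 Å, is shorter than C3-C6, 2.25 Å. To follow these bonds beyond their lengths, note that by bond order is meant the Wiberg bond order in the IAO basis, at B3LYP-D3(BJ)/def2-SVP. On that measure, the two paths are about the same in the share of its change in bond order that C7-C8 has made and the share of its change in bond order that C3-C6 has made, all at the transition state. As for the place of these structures on the way to the products, the transition state is early in both paths.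

Now the energy of the two structures. The level is ωB97M-V/def2-TZVP//B3LYP-D3(BJ)/def2-SVP in the gas phase and the energies are given in electronic energy, unless something else is named; a barrier is counted from the separated molecules. For the pair just described, the barrier in electronic energy above the separated molecules at ωB97M-V/def2-TZVP//B3LYP-D3(BJ)/def2-SVP in the gas phase on path 2, 8.8 kcal/mol, and that on path 1, 9.0 kcal/mol, are about the same. Set against each other, the barrier in electronic energy above the separated molecules at ωB97M-V/def2-TZVP//B3LYP-D3(BJ)/def2-SVP in the gas phase of path 1 and that of path 2 lie 0.2 kcal/mol apart, which counts as about the same. On the choice between them, path 2 and path 1 lie too close to name a winner.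

Back at the two saddle points, the contrast lies in the new bonds, taken one at a time. For C7-C8, C7-C8 at the transition state of path 1, 2.15 Å, is longer than that bond at the transition state of path 2, 2.11 Å. For C3-C6, C3-C6 at the transition state of path 2, 2.37 Å, is longer than that bond at the transition state of path 1, 2.25 Å.

What of the two products? The reaction energy in electronic energy between the separate, relaxed molecules of the two sides at ωB97M-V/def2-TZVP//B3LYP-D3(BJ)/def2-SVP in the gas phase on path 2, -35.5 kcal/mol, and that on path 1, -35.4 kcal/mol, are about the same. For a second reading of the same two saddle points, the barrier in electronic energy above the separated molecules at B3LYP-D3(BJ)/def2-SVP in the gas phase on path 2, 3.7 kcal/mol, and that on path 1, 3.6 kcal/mol, are about the same.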